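`C[S@:4](=[O:7])[S:9][CH2:8]Cc1ccccc1`

Sulfur S4 of the thiosulfinate `C[S@:4](=[O:7])[S:9][CH2:8]Cc1ccccc1` bears a methyl group and the oxygen O7, and it is drawn as a stereocentre with a defined configuration. Its third neighbour is the sulfur S9, which is bonded to C8, a methylene carbon carrying the hydrogen H8 and a benzyl group. The step as drawn is `C[S@:4](=[O:7])[S:9][CH2:8]Cc1ccccc1>>C[S:4][OH:7].c1ccc(C[CH:8]=[S:9])cc1`. The step drawn here, read from left to right, is a syn elimination of a thiosulfinate over five centres, giving a thiocarbonyl compound and a sulfenic acid. Two bonds break and one forms. H8-C8 breaks and H8-O7 forms, which moves H8 from the carbon to the oxygen. S9-S4 breaks, and this link is the only one joining the two halves of the molecule, so two molecules result. At the saddle point, the reacting atoms form a ring of five atoms. In the thiocarbonyl product `[S:9]=[CH:8]Cc1ccccc1`, C8-S9 rises to a double bond, and C8 keeps one hydrogen beside its benzyl group. In the sulfenic acid `C[S:4][OH:7]`, S4-O7 drops to a single bond, and O7 now bears the former H8. Both barriers are electronic energies in the gas phase, counted from the reactant at its lowest located minimum, on geometries from B3LYP-D3(BJ)/def2-SVP. The barrier of this step: 15.9 kcal/mol at B3LYP/def2-SVP; 17.9 kcal/mol at B3LYP-D3(BJ)/def2-SVP; the move, +2.0 kcal/mol. The median move among 96 steps of its class computed alike is +0.7 kcal/mol; eight of ten are found in the span from +0.1 kcal/mol to +1.9 kcal/mol: this step lies over the upper end of that span. The class moves by +0.7 kcal/mol in the median, by less than its allowance; on a single step the median may help or not; for a next step computed alike expect the barrier at B3LYP-D3(BJ)/def2-SVP within 1.2 kcal/mol of its barrier at B3LYP/def2-SVP plus the class's median: of the steps counted, eight of ten or more bear that out. With no median added, this step's two barriers, 15.9 kcal/mol and 17.9 kcal/mol, are 2.0 kcal/mol apart; the median puts the sum at 16.6 kcal/mol, a distance of 1.3 kcal/mol: outside the allowance. This step belongs to the 96 steps counted. A basis as small as def2-SVP describes oxidised sulfur poorly. This step's barrier is better taken from ωB97M-V/def2-TZVP, which on the same geometries gives 29.6 kcal/mol.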